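Bonds to make and to change, read off `C[C:2]#[N+:9][O-:1].CO[C@@H](C)[CH:4]=[O:6]>>CO[C@@H](C)[C@@H:4]1[O:1][N:9]=[C:2](C)[O:6]1`: C2-O6 and O1-C4 are the new ones, and no bond is drawn as breaking. The step drawn here, read from left to right, is a 1,3-dipolar cycloaddition of a nitrile oxide to a carbonyl group.

The nitrile oxide `C[C:2]#[N+:9][O-:1]` brings three reacting atoms in a chain: C2 carries a methyl group and a triple bond to N9, N9 has the formal plus charge, and O1, singly bonded to N9, has the formal minus charge. The carbonyl partner `CO[C@@H](C)[CH:4]=[O:6]` is an aldehyde: C4 carries one hydrogen and a double bond to O6, and its remaining bond goes to a stereocentre bearing a methoxy group, a methyl group and a hydrogen. That stereocentre has no part in the bond changes and keeps its four substituents.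

The pairing runs crosswise: the carbon end of the nitrile oxide, C2, takes the carbonyl oxygen O6, and the oxygen end, O1, takes the carbonyl carbon C4. C2-N9 drops to a double bond. O6-C4 drops to a single bond. The link between N9 and O1 is drawn single on both sides of the arrow. At the saddle point the reacting atoms form a ring of five atoms.

New in the product `CO[C@@H](C)[C@@H:4]1[O:1][N:9]=[C:2](C)[O:6]1` is a neutral ring made of C4, O1, N9, C2 and O6, with both formal charges gone: C2 now bears the methyl group, O6 and a double bond to N9, and C4 is a new stereocentre bearing a hydrogen, O1, O6 and the old side chain.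

Gas phase, electronic energies, barriers from the separated molecules; the geometries come from B3LYP-D3(BJ)/def2-SVP. At B3LYP-D3(BJ)/def2-SVP this step's barrier is 7.8 kcal/mol, at B3LYP-D3(BJ)/def2-TZVP 10.0 kcal/mol: a move by +2.2 kcal/mol. That move has a median of +2.7 kcal/mol in its class (47 steps computed alike) and runs from +1.5 kcal/mol to +3.6 kcal/mol in eight of ten: this step lies inside that span. A next step of this class computed alike: its barrier at B3LYP-D3(BJ)/def2-SVP plus the class's median, give or take 1.2 kcal/mol, is what to expect at B3LYP-D3(BJ)/def2-TZVP: it held in eight of ten or more of these steps. On this step itself 7.8 kcal/mol with the median added gives 10.5 kcal/mol, 0.5 kcal/mol from the 10.0 kcal/mol at B3LYP-D3(BJ)/def2-TZVP: within that allowance; with nothing added the two barriers lie 2.2 kcal/mol apart; this step is itself among the 47 steps counted.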